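In the reactant `C/[N:7]=[C:1](\C)[O:4][c:5]1ccccc1F`, C1 carries a methyl group, a double bond to N7 and a single bond to O4. N7 carries a second methyl group. O4 links C1 to C5, a carbon of a benzene ring, and the ring carbon next to C5 bears a fluorine. The product `C[C:1](=[O:4])[N:7](C)[c:5]1ccccc1F` has that ring on N7. The ring thus moves from oxygen to nitrogen: C5-N7 forms, C5-O4 breaks, C1-N7 drops to a single bond and O4-C1 rises to a double bond.

What might one expect from these structures? The forecaster pictured N7 attacking C5 and pushing out the oxygen as the carbonyl formed. It reasoned that the ring carbon would have to accept bonding from nitrogen before it could release oxygen. C5-N7 should then run ahead of C5-O4, and the oxygen should finish leaving past the saddle. The path was expected to run in two phases, nitrogen attack and then oxygen loss. The forecaster reasoned that a single transition state would lie on this path, with no true intermediate. That transition state should sit near the middle of the path, with both partial bonds present and the ring carbon partly tetrahedral. The ortho fluorine should stabilise charge arriving on the ring and help the attack somewhat. The forecaster judged that breaking the aryl-oxygen bond would be costly, and that this cost would set the height of the barrier.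

Now to the calculation. The level is B3LYP-D3(BJ)/def2-SVP in the gas phase and the energies are given in electronic energy, unless something else is named; a barrier is counted from the minimum at the reactant end of the path. Charges are IAO charges and bond orders are Wiberg bond orders in the IAO basis.

Where do the atoms stand at the reactant end of the path? The atom to watch is C5, with its two partners N7 and O4. 3% into the stretch of the path in which the bonds change, the electronic energy at B3LYP-D3(BJ)/def2-SVP in the gas phase stands at 19.9 kcal/mol above the minimum at the reactant end of the path; C5-N7 is 2.21 Å long (bond order 0.07), C5-O4 is 1.42 Å long (0.93).

Where on the path does the saddle point lie? The transition state comes at 45% of the stretch of the path in which the bonds change. The blind forecast that the transition state would be central holds: judged by how far the bond changes have come, the transition state is central.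

How high is this saddle point? The calculation finds a 40.7 kcal/mol barrier in electronic energy above the minimum at the reactant end of the path at B3LYP-D3(BJ)/def2-SVP in the gas phase. Right beside it stands a 41.2 kcal/mol barrier in electronic energy above the minimum at the reactant end of the path at ωB97M-V/def2-TZVP//B3LYP-D3(BJ)/def2-SVP in the gas phase. On the height of the climb, the blind forecast of 38.0 kcal/mol for the barrier in electronic energy above the minimum at the reactant end of the path at B3LYP-D3(BJ)/def2-SVP in the gas phase came out 2.7 kcal/mol too low.

Do the bonds change together or one after the other? The place to look is the midpoint of each bond's change. C5-N7 reaches half of its change at 45% of the stretch of the path in which the bonds change, and C5-O4 reaches half of its change at 51% of that stretch. The blind forecast that C5-N7 would change before C5-O4 along the path has the numbers leaning in its favour: they put C5-N7 ahead, though not by enough on every measure for a firm call.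

What shape does the whole path take? As for its course, the forecast that the path would run in two stages does not hold: along the path the bonds change in one stage.

What is left to see at the product end of the path? The same two bonds at C5 are the ones to read there. 96% into the stretch of the path in which the bonds change, the electronic energy at B3LYP-D3(BJ)/def2-SVP in the gas phase stands at 2.2 kcal/mol above the minimum at the reactant end of the path; C5-N7 is 1.48 Å long (bond order 0.95), C5-O4 is 2.21 Å long (0.05).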